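Which bonds change when this hydroxy acid comes apart in a single step, and how high is the barrier?

Start with the drawing: in `C[CH2:1][C@H:6](O)[C:5](=O)O>>C/[CH:1]=[CH:6]\O.O=[CH:5]O`, C6 carries a hydroxyl group and a hydrogen, C5 is the carbon of the carboxyl group attached to C6, and C1 is a methylene carbon that bears a methyl group and stands on the other side of C6. In this step a carbon-hydrogen bond forms, a carbon-carbon bond breaks, a carbon-hydrogen bond breaks and a carbon-carbon single bond becomes a double bond; the steps of its class, steps that start from one molecule, taken from two public data sets and computed anew, all share this pattern of bonds between the same elements. Membership goes by the changing bonds and by which of them share an atom, not by what else the molecule bears; the largest member has 10 non-hydrogen atoms.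

The reactant is a carboxylic acid with a chain of four carbons, and C6 is its stereocentre. H1 is one of the two hydrogens on C1. That hydrogen passes from C1 to C5: C1-H1 breaks and C5-H1 forms. C6-C5 breaks as well, which cuts the carboxyl carbon off the chain, and C6-C1 rises to a double bond. At the saddle point, C1, C6, C5 and H1 form a ring of four atoms. Two molecules come out. One is an enol, `C/[CH:1]=[CH:6]\O`, in which C1 bears the methyl group and C6 the hydroxyl group, drawn on the same side of the new double bond. The other is formic acid, `O=[CH:5]O`, in which C5 now bears the former H1.

Counted from the minimum at the reactant end of the path: electronic energies, gas phase, geometries from B3LYP-D3(BJ)/def2-SVP throughout. At M06-2X/def2-TZVP this step's barrier is 92.7 kcal/mol, at ωB97M-V/def2-TZVP 92.9 kcal/mol: a move by +0.2 kcal/mol. Over 309 steps of the class, computed alike, that change has a median of +0.2 kcal/mol; its middle eight tenths run from -1.6 kcal/mol to +1.3 kcal/mol: this step lies inside that span. The class's median move is small, +0.2 kcal/mol, so it is the allowance that counts; what carries over to a next step computed alike is the barrier at M06-2X/def2-TZVP plus the class's median, with an allowance of 1.8 kcal/mol, as an estimate of the barrier at ωB97M-V/def2-TZVP: the sum lay that near in eight of ten or more of the steps counted. For this step the sum of 92.7 kcal/mol and the median is 92.9 kcal/mol; the barrier at ωB97M-V/def2-TZVP is 92.9 kcal/mol, 0.0 kcal/mol away, within the allowance; without the median the distance is 0.2 kcal/mol. This step is one of the 309 steps counted.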